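`c1c(c(OC)cc2c1[c:2](=[O:9])[c:1]([c:8]([nH]2)[CH3:4])-[c:6]1[c:3](ccc[cH:10]1)[CH2:5]C)Cl`

How much energy does it take to swing one ring past the other in this molecule? Start with the groups flanking the bond that turns, C6-C1, which joins a benzene ring to a quinolone ring system: `c1c(c(OC)cc2c1[c:2](=[O:9])[c:1]([c:8]([nH]2)[CH3:4])-[c:6]1[c:3](ccc[cH:10]1)[CH2:5]C)Cl`

Around C6-C1, C10 bears a hydrogen, C3 bears a methylene carbon, C2 bears a carbonyl oxygen and C8 bears a methyl group. The step is a turn about the bond linking two aromatic rings, through the plane. Going through the plane brings C3 past C2 and C10 past C8. Both energies and geometries were obtained with a neural network potential named OrbMol v2.

The forecaster, seeing only the drawing, reasoned that the ring carrying C6 had just one real flanking group, the ethyl on C3, while the other ring was crowded on both flanks of C1. It judged that overlap across the bond gained little against those contacts, and it therefore pictured a strongly twisted start, a little short of a right angle. In the flat form it took the ethyl to slide past O9, the slimmer partner, which could accept a weak contact from H5, and it thought the terminal methyl of the ethyl would stand out of the plane. It treated the contact between H10 and the methyl on C8 as the familiar cost of a single flanking pair. It also supposed that both rings would bend and that C6-C1 would stretch and splay outward, relieving part of the strain. On that reading it likened the molecule to a biaryl with one small flanking group and committed to a moderate barrier.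

Here is what the calculation found along that path. The angle between the two ring planes moves from about 75° through 5° at the top to about 75°. The guess for the twist at the start, 70°, lay about 5° too narrow. The torsion C3-C6-C1-C8 measures 176° at the top. On the edge where C3 faces C2, the closest contact at the top is H5···O9 at 2.00 Å. Where C10 passes C8, the nearest approach is H10···H4 at 2.03 Å. A second flat form, C3 beside C8, was left out. C6-C1 passes from 1.49 Å through 1.50 Å at the top to 1.49 Å. At the top the angle C3-C6-C1 comes to 127°; it is 121° at the outset and 122° at the finish. Gas-phase electronic energy is meant, counted from the starting minimum, if nothing else is said. The full turn costs a barrier of 25.8 kcal/mol in electronic energy. The barrier comes from one starting conformer. For the barrier in electronic energy the forecast came to 14.5 kcal/mol, 11.3 kcal/mol too low. The thermal treatment gives 27.9 kcal/mol as the free energy of activation at 298 K (low modes after Grimme). The potential was fitted to ωB97M-V with def2-TZVPD. End minus start comes to 0.2 kcal/mol in electronic energy, and the two count as level. The free energy of the step at 298 K comes to 0.2 kcal/mol.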